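`COC(=O)[C@H:6]1[CH:4]=[CH:2][CH:7]=[CH:1]1>>COC(=O)[C:6]1=[CH:4][CH:2]=[CH:7][CH2:1]1`

`CC[C@@H:6]1[CH:4]=[CH:2][CH:7]=[CH:1]1>>CC[C:6]1=[CH:4][CH:2]=[CH:7][CH2:1]1`

Read from left to right, both reactions drawn here are of one class: each is a [1,5]-sigmatropic hydrogen shift.

The methoxycarbonyl member and the ethyl member differ at C6 alone: that ring carbon bears a methoxycarbonyl group in the one and an ethyl group in the other. Each reactant is a substituted cyclopentadiene, a five-membered carbon ring with double bonds C4-C2 and C7-C1, in which C6 is the saturated atom and carries H6 beside the group. In both reactions the H6-C6 bond breaks and the H6-C1 bond forms, so H6 passes to a ring neighbour of C6. C6-C4 rises to a double bond and C2-C7 rises to a double bond, while C4-C2 drops to a single bond and C7-C1 drops to a single bond. The changed group stands directly on C6, an atom that loses a bond. Each product is again a cyclopentadiene, with the group on the doubly bonded C6 and with C1 as the saturated ring atom, a methylene carrying H6.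

The geometries come from the gas phase for both media; the zero of both barriers is the reactant at its lowest located minimum; the barriers are given in electronic energy, all of them at B3LYP-D3(BJ)/def2-SVP; two barriers that lie 1.0 kcal/mol or less apart count as too close to call.

The methoxycarbonyl member comes to a barrier of 21.2 kcal/mol in the gas phase, the ethyl member to one of 24.6 kcal/mol; between the two lies a gap of 3.4 kcal/mol, the methoxycarbonyl member being the lower.

In a conductor-like polarizable continuum model of acetonitrile one finds a barrier of 21.1 kcal/mol for the methoxycarbonyl member and of 23.5 kcal/mol for the ethyl member; the methoxycarbonyl member's is the lower by 2.4 kcal/mol.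

Between the gas phase and the conductor-like model of acetonitrile the two barriers move by -0.1 kcal/mol (the methoxycarbonyl member) and -1.1 kcal/mol (the ethyl member); taken as the ethyl member's barrier less the methoxycarbonyl member's, the gap is +3.4 kcal/mol in the gas phase and +2.4 kcal/mol in the conductor-like model of acetonitrile, a move of 1.0 kcal/mol.

Among 146 counted pairs that 105 reactions of the class form, a gap moves by 0.2 kcal/mol in the median where a barrier moves by 0.4 kcal/mol (sizes alone), and by 0.6 kcal/mol or less in eight pairs of ten; where the gap is called in the gas phase, in 58 pairs, the order holds in the conductor-like model of acetonitrile in 53, turns in none and is too close to call in 5; the count takes in this pair too.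

Where a further pair of the class comes in, carry the gap over from the gas phase to the conductor-like model of acetonitrile unchanged and allow 0.6 kcal/mol, which covers eight cases of ten; against a gap's 0.2 kcal/mol, a barrier's own median move is 0.4 kcal/mol: twice as much or more; the 0.6 kcal/mol comes from the spread of the gaps' moves and says nothing of the error of the continuum model.

Worked on this pair: a move of 1.0 kcal/mol, beyond the allowance of 0.6 kcal/mol; the methoxycarbonyl member has the lower barrier in the gas phase and in the conductor-like model of acetonitrile alike: the order holds.

How often such an estimate holds was counted on some computed cases of the class; for further cases it may hold less often.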